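Notes to self, starting at the reactant end with everything still as drawn. The reactant is `NC(N)=CNCO`, with labels `N[C:1](=[CH:3][NH:5][CH2:8][OH:9])[NH2:6]`. C1 carries two amino groups, and one of them holds N6 and H6. C1 is double-bonded to C3, C3 is bonded to N5, N5 to the methylene carbon C8, and C8 carries the hydroxyl oxygen O9.

The products are `[CH2-:8]/[NH+:5]=[CH:3]/[C:1]([NH-:6])=[NH2+]` and water, `[OH2:9]`. Reading the two sides against each other gives three changes in the drawn connectivity. C8-O9 breaks. N6-H6 breaks. O9-H6 forms. The hydroxyl group therefore leaves C8 and takes H6 from N6 with it as water. What is left of the chain is drawn with formal charges: a negative C8 next to a positive N5, and a negative N6 next to a positive iminium-type nitrogen on C1.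

Counting round the reacting atoms: C1, C3, N5, C8, O9, H6, N6 and back to C1. That is a ring of seven atoms at the transition state.

Questions to carry along the path. Where do H6 and O9 stand at the start of the stretch in which the bonds change? Where on that stretch does the transition state lie? Does H6 leave N6 and arrive on O9 in one motion, or in two separate events? How high is the barrier?

Two conventions for these notes. For the bond data, by bond order is meant the Wiberg bond order in the IAO basis, by charge the IAO charge. For the energies, what follows is electronic energy at B3LYP-D3(BJ)/def2-SVP in the gas phase wherever nothing else is named, with each barrier counted from the minimum at the reactant end of the path.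

Now the reactant side, looking at the distance from H6 to O9 and at the carbon-oxygen bond of the hydroxymethyl group. The calculation gives the following geometry there: 3% into the stretch of the path in which the bonds change, the electronic energy at B3LYP-D3(BJ)/def2-SVP in the gas phase stands at 4.0 kcal/mol above the minimum at the reactant end of the path; O9-H6 is 1.71 Å long (bond order 0.10), C8-O9 is 1.53 Å long (0.84), N6-H6 is 1.02 Å long (0.81).

Next thing to look at is the top of the path, with the same three bonds in the same order, so that the two sets of values can be read side by side. According to the calculation, 78% into that stretch the energy stands at 35.2 kcal/mol; O9-H6 is 1.08 Å long (bond order 0.59), C8-O9 is 2.15 Å long (0.25), N6-H6 is 1.51 Å long (0.31). As for its position, the transition state comes at 78% of the stretch of the path in which the bonds change.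

Now the proton question, which concerns the two bonds to H6 only. The calculation finds that along the path O9-H6 and N6-H6 change together. I leave the carbon-oxygen bond out of this question.

Last, the height. For the path's own level the calculation gives a barrier in electronic energy above the minimum at the reactant end of the path at B3LYP-D3(BJ)/def2-SVP in the gas phase that comes to 35.2 kcal/mol. A single-point energy on the same geometries gives a barrier in electronic energy above the minimum at the reactant end of the path at ωB97M-V/def2-TZVP//B3LYP-D3(BJ)/def2-SVP in the gas phase that comes to 36.9 kcal/mol.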